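`Cl[c:7]1o[cH:9][cH:3][cH:5]1.C[N:6]=[O:4]>>C[N:6]1[C@@H:9]2O[C@@:7](Cl)([CH:5]=[CH:3]2)[O:4]1`

`CC[c:7]1o[cH:9][cH:3][cH:5]1.C[N:6]=[O:4]>>CC[C@@:7]12O[C@@H:9]([CH:3]=[CH:5]1)[N:6](C)[O:4]2`

As drawn, from left to right, either reaction is a hetero-Diels-Alder reaction of a diene with a heterodienophile.

The single change between the two structures is the group on C7 of the furan ring: the chloro member carries a chlorine atom there, the ethyl member an ethyl group. Each furan is a five-membered ring of one oxygen and the four carbons C7, C5, C3 and C9, and its double bonds C5-C7 and C9-C3 make up the diene. C7 and C9, the two ends of that diene, both stand next to the ring oxygen. The partner in both reactions is nitrosomethane, whose nitrogen N6 carries a methyl group and a double bond to O4. Two bonds form: C9-N6 and C7-O4. As drawn, no bond breaks. C5-C7 drops to a single bond, as does C9-C3, C3-C5 rises to a double bond, and N6-O4 drops to a single bond. The varied group stands directly on C7, an atom that gains a bond; C9 carries a hydrogen. Each product is a bridged bicycle: a six-membered ring of C7, C5, C3, C9, N6 and O4, spanned between C7 and C9 by the former furan oxygen.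

Either member's barrier starts from the separated molecules; each structure is the one optimised in the gas phase, with the solvent model added by a single-point calculation; two barriers that lie 1.0 kcal/mol or less apart count as too close to call; electronic energy and the level B3LYP-D3(BJ)/def2-SVP apply to every barrier here. The members are compared by their exo transition states, and the endo ones are left out. The barriers in the gas phase are 15.7 kcal/mol for the chloro member and 14.7 kcal/mol for the ethyl member; the gap, 1.0 kcal/mol, is too close to call. For the chloro member the barrier in a conductor-like polarizable continuum model of acetonitrile is 15.1 kcal/mol, for the ethyl member it is 13.6 kcal/mol: the ethyl member has the lower barrier, by 1.5 kcal/mol. The chloro member's barrier moves by -0.6 kcal/mol from the gas phase to the conductor-like model of acetonitrile, the ethyl member's by -1.1 kcal/mol; the ethyl member's barrier less the chloro member's makes a gap of -1.0 kcal/mol before the change and of -1.5 kcal/mol after, a move of 0.5 kcal/mol. Across 501 counted pairs of 513 reactions in this class, by size, the median move is 0.9 kcal/mol for a barrier and 0.6 kcal/mol for a gap, and eight gaps of ten move by 1.3 kcal/mol or less; of the 350 pairs whose gap is called in the gas phase, the order in the conductor-like model of acetonitrile is the same in 322, the reverse in none and too close to call in 28; this pair is among those counted. Turning to a further pair of the class, the gap in the conductor-like model of acetonitrile is usually found within 1.3 kcal/mol of the gap in the gas phase; the barriers themselves move somewhat further: 0.9 kcal/mol in the median against 0.6 kcal/mol, less than twice as far; none of these numbers says how accurate the continuum model is. The gap of this pair moves by 0.5 kcal/mol, which lies within the 1.3 kcal/mol that covers eight cases of ten; too close to call in the gas phase, the pair's order is called in the conductor-like model of acetonitrile: the ethyl member has the lower barrier.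

How often such an estimate holds was counted on some computed cases of the class; for further cases it may hold less often.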